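What is bonded to the reacting atoms? The reaction as drawn is `CCOc1ccc(-[c:7]2[n:1][s:2][c:6](=O)[o:8]2)o1>>CCOc1ccc([C:7]#[N+:1][S-:2])o1.O=[C:6]=[O:8]`. C7 carries a furan ring through one of the carbons next to the furan oxygen, and an ethoxy group stands on the other such carbon. C6 carries a carbonyl oxygen, while N1 and S2 carry no substituent. The heterocycle is a five-membered ring. Its members, in order, are C7, N1, S2, C6 and O8. What must change? C7-O8 breaks and S2-C6 breaks. The right side shows C7 triple-bonded to N1, with a positive formal charge on N1 and a negative one on S2, beside carbon dioxide made of C6, O8 and the carbonyl oxygen.

As drawn, from left to right, this step is a loss of carbon dioxide from a 1,3,4-oxathiazol-2-one to a nitrile sulfide.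

What could be said from these structures alone? The forecaster reasoned that the rigid ring would resist because both bonds would have to stretch in the transition state. The stability of the leaving carbon dioxide should soften the barrier, and the furan ring at C7 should ease it further. The forecaster judged that the emerging dipole would be a high-energy species, weakly bound compared with the closed ring. It reasoned that the strong new carbon-oxygen bond would stand against two lost sigma bonds, and it expected the step to be mildly uphill in electronic energy.

How high is the saddle point, and what is the count measured from? Unless something else is named, an energy here is an electronic energy at ωB97M-V/def2-TZVP on geometries from B3LYP-D3(BJ)/def2-SVP in the gas phase, and a barrier is counted from the reactant at its lowest located minimum. The calculation arrives at a 39.5 kcal/mol barrier in electronic energy above the reactant at its lowest located minimum at ωB97M-V/def2-TZVP//B3LYP-D3(BJ)/def2-SVP in the gas phase. The blind forecast of 33.0 kcal/mol for the barrier in electronic energy above the reactant at its lowest located minimum at ωB97M-V/def2-TZVP//B3LYP-D3(BJ)/def2-SVP in the gas phase lies 6.5 kcal/mol under the calculated value.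

Can the count begin elsewhere? The minimum at the reactant end of the path offers a second starting point, and from there the climb comes out as a 38.7 kcal/mol barrier in electronic energy above the minimum at the reactant end of the path at ωB97M-V/def2-TZVP//B3LYP-D3(BJ)/def2-SVP in the gas phase.

What happens to the number when the structures stay and the level changes? Keeping the structures of the saddle point and of the minima on both sides as B3LYP-D3(BJ)/def2-SVP gave them, the barrier in electronic energy above the reactant at its lowest located minimum in the gas phase is 33.1 kcal/mol at B3LYP-D3(BJ)/def2-SVP, 31.6 kcal/mol at B3LYP-D3(BJ)/def2-TZVP, 39.6 kcal/mol at M06-2X/def2-TZVP, 38.8 kcal/mol at PBE0-D3(BJ)/def2-SVP and 39.5 kcal/mol at ωB97M-V/def2-TZVP. How far does each change of level carry the barrier? Set against B3LYP-D3(BJ)/def2-SVP, B3LYP-D3(BJ)/def2-TZVP//B3LYP-D3(BJ)/def2-SVP lowers the barrier, counted from the reactant at its lowest located minimum, by 1.5 kcal/mol, both in electronic energy in the gas phase. Next, set against B3LYP-D3(BJ)/def2-SVP, PBE0-D3(BJ)/def2-SVP//B3LYP-D3(BJ)/def2-SVP raises the barrier, counted from the reactant at its lowest located minimum, by 5.7 kcal/mol, both in electronic energy in the gas phase. Finally, set against B3LYP-D3(BJ)/def2-SVP, M06-2X/def2-TZVP//B3LYP-D3(BJ)/def2-SVP raises the barrier, counted from the reactant at its lowest located minimum, by 6.5 kcal/mol, both in electronic energy in the gas phase.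

What does a surrounding continuum do to the count? Going from the gas phase to a conductor-like polarizable continuum model of toluene at B3LYP-D3(BJ)/def2-SVP, in electronic energy, lowers the barrier, counted from the reactant at its lowest located minimum, by 1.7 kcal/mol, and going from the gas phase to the SMD (solvation model based on density) continuum model of toluene at B3LYP-D3(BJ)/def2-SVP, in electronic energy, lowers the barrier, counted from the reactant at its lowest located minimum, by 2.0 kcal/mol. With the other solvent, going from the gas phase to a conductor-like polarizable continuum model of acetonitrile at B3LYP-D3(BJ)/def2-SVP, in electronic energy, lowers the barrier, counted from the reactant at its lowest located minimum, by 3.2 kcal/mol, and going from the gas phase to the SMD (solvation model based on density) continuum model of acetonitrile at B3LYP-D3(BJ)/def2-SVP, in electronic energy, lowers the barrier, counted from the reactant at its lowest located minimum, by 3.4 kcal/mol.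

Where does the step lead? The path closes with a reaction energy of 17.0 kcal/mol in electronic energy between the minima at the two ends of the path at ωB97M-V/def2-TZVP//B3LYP-D3(BJ)/def2-SVP in the gas phase. The geometry's own level gives a reaction energy of 7.3 kcal/mol in electronic energy between the minima at the two ends of the path at B3LYP-D3(BJ)/def2-SVP in the gas phase. The calculation also has a reaction energy of 20.9 kcal/mol in electronic energy between the separate, relaxed molecules of the two sides at ωB97M-V/def2-TZVP//B3LYP-D3(BJ)/def2-SVP in the gas phase. The blind forecast of 6.0 kcal/mol for the reaction energy in electronic energy between the separate, relaxed molecules of the two sides at ωB97M-V/def2-TZVP//B3LYP-D3(BJ)/def2-SVP in the gas phase lies 14.9 kcal/mol under the calculated value.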